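`C[C@H](C1CC1)[c:5]1[n:1][s:6][c:9](=O)[o:2]1>>C[C@H](C1CC1)[C:5]#[N+:1][S-:6].O=[C:9]=[O:2]`

`COC(=O)[C@@H](C)[c:5]1[n:1][s:6][c:9](=O)[o:2]1>>COC(=O)[C@@H](C)[C:5]#[N+:1][S-:6].O=[C:9]=[O:2]`

Read from left to right, both reactions drawn here are of one class: each is a loss of carbon dioxide from a 1,3,4-oxathiazol-2-one to a nitrile sulfide.

The cyclopropyl member and the methoxycarbonyl member differ in one group: a cyclopropyl ring in the first, a methyl ester group in the second. Everything else in the two drawings is the same. Each molecule is a five-membered ring of one oxygen, one sulfur, one nitrogen and two carbons, with a carbonyl group on one ring carbon and a branched side chain on the other. Going round the ring, C5 is joined to N1, N1 to S6, S6 to C9, C9 to O2 and O2 back to C5. The carbonyl group sits on C9 and the side chain on C5. The side chain starts with a carbon that bears a hydrogen, a methyl group and the changed group. The changed group therefore stands on the carbon next to C5, and the bonds of that carbon are drawn alike on both sides. In both reactions C5-O2 breaks and S6-C9 breaks, and no new bond forms between separate atoms. C9-O2 rises to a double bond, and C9, O2 and the carbonyl oxygen make up carbon dioxide. C5-N1 is drawn as a triple bond in the other product, a nitrile sulfide with a formal positive charge on N1 and a formal negative charge on S6.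

For either member a barrier is the height above the reactant at its lowest located minimum; which barrier is the lower is said only for gaps over 1.0 kcal/mol; one set of geometries, from the gas phase, serves both media; every barrier below is an electronic energy at B3LYP-D3(BJ)/def2-SVP.

The barriers in the gas phase are 32.5 kcal/mol for the cyclopropyl member and 35.0 kcal/mol for the methoxycarbonyl member: the two lie 2.5 kcal/mol apart, and the cyclopropyl member has the lower barrier.

In a conductor-like polarizable continuum model of toluene one finds a barrier of 31.5 kcal/mol for the cyclopropyl member and of 34.2 kcal/mol for the methoxycarbonyl member, a gap of 2.7 kcal/mol with the cyclopropyl member as the lower.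

With the change of medium the cyclopropyl member's barrier moves by -1.0 kcal/mol and the methoxycarbonyl member's by -0.8 kcal/mol; taken as the methoxycarbonyl member's barrier less the cyclopropyl member's, the gap is +2.5 kcal/mol in the gas phase and +2.7 kcal/mol in the conductor-like model of toluene, a move of 0.2 kcal/mol.

Across 189 counted pairs of 157 reactions in this class, the same change of medium moves a barrier by 0.5 kcal/mol in the median and a pair's gap by 0.3 kcal/mol, sizes without sign; eight of ten gaps move by 0.6 kcal/mol or less; the order that is called in the gas phase, in 73 pairs, stands in the conductor-like model of toluene in 63, is turned round in none and is too close to call in 10; this pair is one of those counted.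

Turning to a further pair of the class, carry the gap over from the gas phase to the conductor-like model of toluene unchanged and allow 0.6 kcal/mol, which covers eight cases of ten; a barrier by itself moves by 0.5 kcal/mol in the median, more than a gap (0.3 kcal/mol) but less than twice as far; the 0.6 kcal/mol comes from the spread of the gaps' moves and holds nothing of the error of the continuum model.

This pair's gap moves by 0.2 kcal/mol, within the 0.6 kcal/mol that eight of ten keep; and the order stands: the lower barrier is the cyclopropyl member's in the gas phase and in the conductor-like model of toluene.

How often such an estimate holds was counted on some computed cases of the class; for further cases it may hold less often.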